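How high is the barrier for `CC(C)[CH2:1][C@H:7](C)[O:6][CH:5]=[O:3]>>CC(C)/[CH:1]=[CH:7]/C.[O:6]=[CH:5][OH:3]`, and what does the transition state look like?

The forecaster thought that the carbonyl oxygen O3 would reach over and take H1 from C1 while C7-O6 broke. It reasoned that C1, C7, O6, C5, O3 and H1 would close a ring of six atoms.

The step drawn here, read from left to right, is an ester pyrolysis (syn elimination of an acid from a carboxylic or carbonic ester).

Let us read the drawing slowly. On the left, C1 bears the isopropyl group and H1, and its neighbour C7 bears a methyl group and O6. O6 is joined to C5, and C5 carries O3 as its carbonyl oxygen. On the way to the right, H1-O3 forms, H1-C1 and C7-O6 break, C1-C7 rises to a double bond, O6-C5 rises to a double bond and C5-O3 drops to a single bond.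

The forecaster reasoned that the barrier would be set mainly by how much H1-C1 and C7-O6 must stretch before the new bonds pay for it. It expected the methyl group and the alkyl chain to support the partial positive character on C7, a secondary carbon. The forecaster judged that the trans double bond would be a comfortable arrangement. The forecaster concluded that the secondary site would ease the barrier somewhat. The forecaster pictured H1 about midway between C1 and O3, with H1-C1 stretched and H1-O3 still long. It reasoned that C7-O6 would be only partly broken, so the transition state should be central.

Now for what the calculation gives, beginning with the hydrogen. On the carbon side, the optimised structures show H1-C1 at 1.10 Å at the reactant end of the path and H1-C1 at 1.27 Å at the transition state. The forecast of 1.38 Å for H1-C1 was 0.11 Å too long. On the oxygen side, the product end has H1-O3 at 0.99 Å at the product end of the path, and back at the saddle point stands H1-O3 at 1.37 Å at the transition state. The forecast of 1.28 Å for H1-O3 was 0.09 Å too short, which counts as a hit. The heavy atoms come next: the structures have C7-O6 at 1.46 Å at the reactant end of the path and C7-O6 at 2.12 Å at the transition state.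

Lengths are one view of the ring, and bond orders are another. The bond orders are of Wiberg's kind, in the IAO basis and the charges are IAO charges. The three bonds to watch stand at an H1-O3 bond order of 0.32 at the transition state, an H1-C1 bond order of 0.51 and a C7-O6 bond order of 0.28. Around the ring the calculation also has a C1-C7 bond order of 1.34, an O6-C5 bond order of 1.51 and a C5-O3 bond order of 1.44.

How far has each bond come? H1-O3 has made 40% of its change in bond order. H1-C1 has made 48% of its change in bond order. C7-O6 has made 68% of its change in bond order. On average the three forming and breaking bonds stand at 52% of their change in bond order. The blind forecast that the transition state would be central holds: the transition state is central. Along the path the bonds change in one stage.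

Now to the energy. Energies are given in electronic energy with zero-point energy at B3LYP-D3(BJ)/def2-SVP in the gas phase, unless something else is named, and a barrier is counted from the reactant at its lowest located minimum. Between the two sides of the drawing stands a reaction energy in electronic energy with zero-point energy between the separate, relaxed molecules of the two sides at B3LYP-D3(BJ)/def2-SVP in the gas phase that comes to 18.0 kcal/mol.

Surrounding media come next. Going from the gas phase to a conductor-like polarizable continuum model of acetonitrile at B3LYP-D3(BJ)/def2-SVP, in electronic energy, lowers the barrier, counted from the reactant at its lowest located minimum, by 1.6 kcal/mol. In the other case, going from the gas phase to a conductor-like polarizable continuum model of toluene at B3LYP-D3(BJ)/def2-SVP, in electronic energy, moves the barrier, counted from the reactant at its lowest located minimum, by 0.9 kcal/mol, which counts as about the same.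

That leaves the height you asked about. One figure for the climb is a barrier in electronic energy with zero-point energy above the reactant at its lowest located minimum at M06-2X/6-311+G(d,p)//B3LYP-D3(BJ)/def2-SVP in the gas phase that comes to 46.9 kcal/mol. Another is a barrier in electronic energy with zero-point energy above the reactant at its lowest located minimum at ωB97X-D/def2-TZVP//B3LYP-D3(BJ)/def2-SVP in the gas phase that comes to 44.4 kcal/mol. The calculation's home figure is a barrier in electronic energy with zero-point energy above the reactant at its lowest located minimum at B3LYP-D3(BJ)/def2-SVP in the gas phase that comes to 40.2 kcal/mol. The blind forecast of 44.0 kcal/mol for the barrier in electronic energy with zero-point energy above the reactant at its lowest located minimum at B3LYP-D3(BJ)/def2-SVP in the gas phase was 3.8 kcal/mol too high.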